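What sits at the reacting atoms of this step, which bonds change, and how high does its barrier come out?

Read the groups at the reacting atoms straight off the drawing: `C[C:6](C)=[S+:9][O-:1].Fc1c(F)c(F)c([C:8]#[CH:5])c(F)c1F>>C[C:6]1(C)[S:9][O:1][C:8](c2c(F)c(F)c(F)c(F)c2F)=[CH:5]1`. The step drawn here, read from left to right, is a 1,3-dipolar cycloaddition of a sulfine (a thiocarbonyl oxide) to an alkyne.

Take the sulfine. Its carbon, C6, carries two methyl groups beside its double bond to sulfur, S9. S9 bears a formal positive charge and is joined to O1, a terminal oxygen with a formal negative charge. The three-atom chain C6, S9, O1 therefore has a carbon at one end and an oxygen at the other.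

Now the alkyne. It is a terminal one: C5 carries a single hydrogen, and C8 carries a pentafluorophenyl ring, a benzene ring with fluorine on each of its five free positions. Two of those fluorines stand on the ring carbons next to the one bonded to C8. C5 and C8 are joined by a triple bond.

Two bonds form. C6-C5 joins the carbon with the two methyl groups to the alkyne carbon with the hydrogen. O1-C8 joins the oxygen to the alkyne carbon with the fluorinated ring. C6-S9 drops to a single bond, and C5-C8 drops from a triple to a double bond. At the saddle point the reacting atoms form a ring of five atoms.

The product, `C[C:6]1(C)[CH:5]=[C:8](c2c(F)c(F)c(F)c(F)c2F)[O:1][S:9]1`, is neutral, and what is new in it is a five-membered ring closed by the two new bonds, with the formal charges on S9 and O1 gone.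

The geometries come from B3LYP-D3(BJ)/def2-SVP; the barriers, electronic energies in the gas phase, count from the separated molecules. 11.1 kcal/mol at B3LYP-D3(BJ)/def2-SVP, 18.3 kcal/mol at B3LYP-D3(BJ)/def2-TZVP: this step's barrier moves by +7.2 kcal/mol between the two. Of its class 511 steps are computed alike: for them that move has a median of +8.2 kcal/mol, and eight of ten lie between +6.9 kcal/mol and +9.8 kcal/mol: this step lies inside that span. For a next step of this class computed alike: add the class's median to the barrier at B3LYP-D3(BJ)/def2-SVP and allow for 1.6 kcal/mol: so near the sum came to the barrier at B3LYP-D3(BJ)/def2-TZVP in eight of ten or more of these steps. For this step the sum is 19.3 kcal/mol and the barrier at B3LYP-D3(BJ)/def2-TZVP 18.3 kcal/mol: 1.0 kcal/mol apart, within the allowance.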